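Let us start with what stands on the board. The reactant is `C/[C:7](C#N)=[C:1](\[OH:3])[C:2](N)=O`. C7 carries a methyl group and a cyano group and is drawn with a double bond to C1. C1 carries the hydroxyl oxygen O3 and the amide carbon C2. In the product, `[H]/[O+:3]=[C-:1]/[C:7](C)(C#N)[C:2](N)=O`, the amide carbon sits on C7, beside the methyl and cyano groups, and C1 keeps only two neighbours, O3 and C7. So two bonds are redrawn. C1-C2 breaks. C2-C7 forms. The three reacting carbons, C1, C2 and C7, make up a ring of three atoms at the transition state, with the carbamoyl group passing from one carbon to its neighbour.

What would one expect from the drawings alone? The forecaster reasoned that the enol with its cyano and amide groups is a comfortable molecule and that the divalent carbon of the product is not. It reasoned that the barrier should be the cost of reaching that product plus the small extra cost that the return shift would face. The forecaster thought that the cyano and amide groups would stabilize the reactant over the product, so the barrier should be pushed up further. From the same argument the forecaster expected a late transition state, one that would look like the product. Within the shift it expected C1-C2 to lengthen first, and it expected C2-C7 to finish forming only near the end. The forecaster pictured one continuous motion through one saddle, and it expected no intermediate.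

Now we walk the path, and we need our conventions: unless something else is named, an energy here is an electronic energy at B3LYP-D3(BJ)/def2-SVP in the gas phase, and a barrier is counted from the minimum at the reactant end of the path. For the bonds, the bond orders are of Wiberg's kind, in the IAO basis and the charges are IAO charges.

We look at the triangle of carbons near the reactant end, and at how the amide carbon stands between its old and its new partner. The calculation gives this much: 24% into the stretch of the path in which the bonds change, the electronic energy at B3LYP-D3(BJ)/def2-SVP in the gas phase stands at 61.3 kcal/mol above the minimum at the reactant end of the path; C2-C7 is 2.14 Å long (bond order 0.13), C1-C2 is 1.65 Å long (0.82).

Next we ask how high the path goes. At its top the calculation gives a 77.9 kcal/mol barrier in electronic energy above the minimum at the reactant end of the path at B3LYP-D3(BJ)/def2-SVP in the gas phase. On the same geometry, the second level gives a 74.7 kcal/mol barrier in electronic energy above the minimum at the reactant end of the path at ωB97M-V/def2-TZVP//B3LYP-D3(BJ)/def2-SVP in the gas phase. On the height: the blind forecast of 62.0 kcal/mol for the barrier in electronic energy above the minimum at the reactant end of the path at B3LYP-D3(BJ)/def2-SVP in the gas phase came out 15.9 kcal/mol too low.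

Where along the bond changes does that top lie? According to the calculation, the transition state comes at 60% of the stretch of the path in which the bonds change. On the position: the blind forecast that the transition state would be late does not hold: judged by how far the bond changes have come, the transition state is central.

What about the two bonds of the migrating carbon relative to each other? The calculation finds that C1-C2 is half changed at 52% of the stretch of the path in which the bonds change, and that C2-C7 is half changed at 59% of that stretch. On the sequence: the blind forecast that C1-C2 would change before C2-C7 along the path has the numbers leaning in its favour: they put C1-C2 ahead, though not by enough on every measure for a firm call.

Then we go on to the product end and look at the same triangle again, with the amide carbon now at C7 and C1 left with O3. There, 100% into the stretch of the path in which the bonds change, the electronic energy at B3LYP-D3(BJ)/def2-SVP in the gas phase stands at 66.4 kcal/mol above the minimum at the reactant end of the path; C2-C7 is 1.64 Å long (bond order 0.79), C1-C2 is 2.24 Å long (0.06).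

One question remains: does the shift run through in a single sweep, or does it pause somewhere on the way? On the shape of the path: the blind forecast that the path would run in one stage holds: along the path the bonds change in one stage.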